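Take a look at the two steps as drawn: `C[Si](C)(C)/[CH:4]=[CH:3]/[CH2:8][B:9](Cl)Cl>>C[Si](C)(C)[C@H:4]([CH:3]=[CH2:8])[B:9](Cl)Cl` for the trimethylsilyl member, and `FC(F)(F)c1cccc(/[CH:4]=[CH:3]/[CH2:8][B:9](Cl)Cl)c1>>FC(F)(F)c1cccc([C@@H:4]([CH:3]=[CH2:8])[B:9](Cl)Cl)c1` for the 3-(trifluoromethyl)phenyl member. What do you see around the reacting atoms? In each one, boron carries two chlorines and sits on C8, a methylene end. C8 is joined to C3, and C3 is double-bonded to C4. Which bonds must change? B9-C4 forms, B9-C8 breaks, C8-C3 rises to a double bond and C3-C4 drops to a single bond. And what differs between the two? One group, and it stands on C4, the very atom that takes the boron. In one drawing that group is trimethylsilyl, in the other 3-(trifluoromethyl)phenyl.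

What would the structures alone lead you to expect? The forecaster reasoned that the aryl ring should conjugate strongly with the double bond in the reactant, and that this stabilization would be given up as C4 bonds to boron. The silyl group was thought to offer only weak conjugation, so less should be lost on the way to the transition state. The forecaster also expected the three methyl groups on silicon to work against the approach of boron, and it judged that effect the weaker of the two. It concluded that the trimethylsilyl member should have the lower barrier, and it guessed the size of the gap as well.

Unless something else is named, an energy here is an electronic energy at ωB97M-V/def2-TZVP on geometries from B3LYP-D3(BJ)/def2-SVP in the gas phase, and a barrier is counted from the reactant at its lowest located minimum. On the order of the two barriers, the blind forecast that the trimethylsilyl member would have the lower barrier holds: the barrier in electronic energy above the reactant at its lowest located minimum at ωB97M-V/def2-TZVP//B3LYP-D3(BJ)/def2-SVP in the gas phase for the trimethylsilyl member, 19.0 kcal/mol, is lower than that for the 3-(trifluoromethyl)phenyl member, 22.6 kcal/mol. From one member to the other, the barrier in electronic energy above the reactant at its lowest located minimum at ωB97M-V/def2-TZVP//B3LYP-D3(BJ)/def2-SVP in the gas phase of the 3-(trifluoromethyl)phenyl member lies 3.6 kcal/mol above that of the trimethylsilyl member. As for the size of that gap, the blind forecast of 3.0 kcal/mol for the gap by which the trimethylsilyl member would lie below the other, both barriers taken in electronic energy above the reactant at its lowest located minimum at ωB97M-V/def2-TZVP//B3LYP-D3(BJ)/def2-SVP in the gas phase, came out 0.6 kcal/mol too small, which counts as a hit.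

Now open each transition state and hold the two side by side. The charges are IAO charges and the bond orders are of Wiberg's kind, in the IAO basis, at B3LYP-D3(BJ)/def2-SVP. You changed a group on C4. Look at the bond that forms there: the two members are about the same in the B9-C4 distance, the charge on B9 and the charge on C8, all at the transition state. Now turn to the bond that breaks at the other end of the fragment: B9-C8 at the transition state of the 3-(trifluoromethyl)phenyl member, 1.89 Å, is longer than that bond at the transition state of the trimethylsilyl member, 1.84 Å. How do the two bonds stand within each member? At the transition state of the trimethylsilyl member, B9-C4 is further along than B9-C8, and at the transition state of the 3-(trifluoromethyl)phenyl member, B9-C4 is further along than B9-C8. Where along the path do you find these saddle points? The transition state is central in both members. What charge do you find on the atom that carries the group? The charge on C4 at the transition state of the trimethylsilyl member, -0.47 e, is more negative than that at the transition state of the 3-(trifluoromethyl)phenyl member, -0.19 e.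

And where does the step end? The reaction energy in electronic energy between the separate, relaxed molecules of the two sides at ωB97M-V/def2-TZVP//B3LYP-D3(BJ)/def2-SVP in the gas phase for the 3-(trifluoromethyl)phenyl member, 4.4 kcal/mol, is higher than that for the trimethylsilyl member, -4.9 kcal/mol. Finally, what of the barriers at the geometry level alone? The barrier in electronic energy above the reactant at its lowest located minimum at B3LYP-D3(BJ)/def2-SVP in the gas phase for the 3-(trifluoromethyl)phenyl member, 26.1 kcal/mol, is higher than that for the trimethylsilyl member, 21.2 kcal/mol.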